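Which bonds change between the labelled atoms in `N#Cc1cccc([C@@H:9]2[CH2:6][C:7](=O)[CH2:1]2)c1>>N#Cc1cccc([CH:9]=[CH2:1])c1.O=[C:7]=[CH2:6]`, and what barrier does the calculation give for this step?

The bonds to be broken are C6-C9 and C1-C7, and the bonds to be made are the second bonds of the pairs C6-C7 and C9-C1. As drawn, from left to right, this step is a [2+2] cycloreversion of a cyclobutanone to a ketene and an alkene.

The reactant is built on a four-membered ring of C1, C6, C7 and C9. C7 is the carbonyl carbon and stands across the ring from C9, while C1 and C6 are methylene carbons, each joined to both C7 and C9. C9 bears one hydrogen and a benzene ring, and that benzene ring carries a cyano group meta to C9. The two bonds that break are opposite sides of the ring, so the ring opens into two pieces of two carbons each. In the ketene, C7 now bears the oxygen and C6 alone, with C6 as a terminal methylene. In the alkene, C9 bears its hydrogen and the benzene ring, with C1 as a terminal methylene.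

Both barriers are electronic energies in the gas phase, counted from the reactant at its lowest located minimum, on geometries from B3LYP-D3(BJ)/def2-SVP. 40.8 kcal/mol at B3LYP-D3(BJ)/def2-SVP, 37.6 kcal/mol at B3LYP-D3(BJ)/def2-TZVP: this step's barrier moves by -3.2 kcal/mol between the two. The 44 steps of its class computed alike show -3.5 kcal/mol in the median for that change, eight of ten between -4.3 kcal/mol and -3.1 kcal/mol: this step lies inside that span. What carries over to a next step computed alike is the barrier at B3LYP-D3(BJ)/def2-SVP plus the class's median, with an allowance of 0.8 kcal/mol, as an estimate of the barrier at B3LYP-D3(BJ)/def2-TZVP: the sum lay that near in eight of ten or more of the steps counted. This step's own barriers, 40.8 kcal/mol at B3LYP-D3(BJ)/def2-SVP and 37.6 kcal/mol at B3LYP-D3(BJ)/def2-TZVP, differ by 3.2 kcal/mol; the sum with the median, 37.3 kcal/mol, is 0.3 kcal/mol off, within the allowance. This step belongs to the 44 steps counted. On the same geometries the more reliable ωB97M-V/def2-TZVP gives this step a barrier of 49.6 kcal/mol.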